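`CN1[CH2:3][C:8](C(F)F)=[C:7](C)[CH2:1]1>>Cn1[cH:3][c:8](C(F)F)[c:7](C)[cH:1]1.[H][H]`

`CC(C)[C:8]1=[C:7](C)[CH2:1]N(C)[CH2:3]1>>CC(C)[c:8]1[c:7](C)[cH:1]n(C)[cH:3]1.[H][H]`

Taken from left to right as drawn, the one reaction is a loss of dihydrogen from a five-membered ring (a 1,4-elimination across the ring) and so is the other.

The single change between the two structures is the group on C8: a difluoromethyl group in the difluoromethyl member, an isopropyl group in the isopropyl member. On the left-hand side of each reaction stands one molecule, a five-membered ring of one nitrogen and four carbons, with a methyl group on the nitrogen, a methyl group on C7 and a double bond between C7 and C8. C1 and C3 flank the nitrogen as methylene carbons. On the right-hand side stand two molecules: a pyrrole ring bearing these groups, and dihydrogen. The bonds change alike in both members. The H3-H1 bond forms, joining one hydrogen from each methylene carbon, and the H3-C3 and C1-H1 bonds break. Within the ring, C3-C8 and C7-C1 each rise to a double bond, and C8-C7 drops to a single bond. The changed group sits on C8 on both sides, an atom whose ring bonds change. It stands next to C7 and next to C3, the carbon bonded to H3 on the left-hand side; C1, the carbon bonded to H1 there, lies further off, beyond C7.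

One definition serves both members: right-hand side less left-hand side, taken between the separate, relaxed molecules of the two sides; the same structures, optimised at B3LYP-D3(BJ)/def2-SVP, are used for both kinds of energy, and the harmonic frequencies come from that level; a difference of 1.0 kcal/mol or less is too close to call; above that, the lower reaction energy is the more negative or less positive one; the reaction energies compared come from the single level B3LYP-D3(BJ)/def2-SVP, for the gas phase; in the zero-point-corrected energy each molecule's electronic energy is raised by the zero-point energy of its harmonic vibrations.

In electronic energy the difluoromethyl member shows a reaction energy of 5.2 kcal/mol, the isopropyl member one of 6.8 kcal/mol: the difluoromethyl member is lower in reaction energy by 1.6 kcal/mol.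

The reaction energies in the zero-point-corrected energy are -2.6 kcal/mol (the difluoromethyl member) and -0.9 kcal/mol (the isopropyl member); the two differ by 1.7 kcal/mol, with the difluoromethyl member the lower.

The difference, the isopropyl member's reaction energy less the difluoromethyl member's, is what a formal exchange would cost or give: the isopropyl member's reaction forwards together with the difluoromethyl member's backwards.

From electronic energy to the zero-point-corrected energy, -7.8 kcal/mol is the shift of the difluoromethyl member's reaction energy and -7.7 kcal/mol that of the isopropyl member's; that takes the difference from +1.6 kcal/mol to +1.7 kcal/mol: a change of 0.1 kcal/mol.

Within the class (213 counted pairs from 178 reactions), 0.1 kcal/mol is the median size of a difference's change, 7.7 kcal/mol that of a reaction energy's shift; in eight pairs out of ten the change is 0.1 kcal/mol or less; a lower member is named in electronic energy in 88 pairs; in the zero-point-corrected energy that member stays lower in 80, gives way in none, and the call is too close in 8; this pair was itself counted.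

If a further pair from the class is to be judged, the difference in electronic energy is kept as the estimate in the zero-point-corrected energy, with 0.1 kcal/mol either way covering eight cases out of ten; of the 88 ranked pairs the ranking survives in 80; one reaction energy alone shifts by 7.7 kcal/mol in the median, at least double the 0.1 kcal/mol of a difference; what is measured is the change of the kind of energy, not the error of the harmonic treatment.

The rule, applied to this pair, misses by 0.1 kcal/mol, within the 0.1 kcal/mol allowed; the difluoromethyl member stays the lower member, in electronic energy and in the zero-point-corrected energy.

How often such an estimate holds was counted on some computed cases of the class; for further cases it may hold less often.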